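The bonds at stake can be read from the drawing, `CC[C:3](C(=O)OC)=[N+:7]=[N-:9].C1COC([C:6]#[CH:8])O1>>CC[C@:3]1(C(=O)OC)[N:7]=[N:9][CH:8]=[C:6]1C1OCCO1`: two have to be made, C3-C6 and N9-C8, and none has to be broken outright. The step drawn here, read from left to right, is a 1,3-dipolar cycloaddition of a diazo compound to an alkyne. The diazo partner is `CC[C:3](=[N+:7]=[N-:9])C(=O)OC`. Its C3 carries an ethyl group and a methyl ester group and is double-bonded to N7, which is double-bonded in turn to the end nitrogen N9; N7 has the formal positive charge and N9 the formal negative charge. The alkyne is `[CH:8]#[C:6]C1OCCO1`, with a triple bond between C6 and C8. C8 is the terminal carbon and bears one hydrogen. C6 bears a dioxolane ring, a five-membered cyclic acetal, attached through the ring carbon that is bonded to both oxygens. The drawing pairs the ends this way: the diazo carbon C3 meets the substituted alkyne carbon C6, and the end nitrogen N9 meets the terminal carbon C8. C3-N7 drops to a single bond, and C6-C8 drops to a double bond. The product `CC[C@:3]1(C(=O)OC)[N:7]=[N:9][CH:8]=[C:6]1C1OCCO1` has a new five-membered ring of C3, N7, N9, C8 and C6, and it carries no formal charges. C3 now has four different neighbours, the ethyl group, the ester group, N7 and C6, and is drawn as a single stereocentre. Counted from the complex of the two partners: electronic energies, gas phase, geometries from B3LYP-D3(BJ)/def2-SVP throughout. From B3LYP-D3(BJ)/def2-SVP to B3LYP-D3(BJ)/def2-TZVP this step's barrier goes from 19.2 kcal/mol to 20.5 kcal/mol: by +1.3 kcal/mol. Eight of ten of the 54 steps of its class computed alike show a move between 0.0 kcal/mol and +1.2 kcal/mol, with a median of +0.7 kcal/mol: this step lies over the upper end of that span. Take the barrier at B3LYP-D3(BJ)/def2-SVP of a next step computed alike and add the median of its class; the barrier at B3LYP-D3(BJ)/def2-TZVP should lie within 0.7 kcal/mol of that: in eight of ten cases or more a counted step stayed within the allowance. If nothing is added, this step's barrier at B3LYP-D3(BJ)/def2-SVP is 1.3 kcal/mol off the one at B3LYP-D3(BJ)/def2-TZVP; once the median is added the distance is 0.6 kcal/mol (the sum: 19.9 kcal/mol): within the allowance; the allowance is the longer of the span's two sides from the median, so a step beyond the end nearer the median can still lie within the allowance. The 54 steps counted include this step.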